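`[F:8][C:7][F:4].c1ccc([C:5]#[C:6]c2ccoc2)cc1`

Let us start with what is on the board. C7 carries two fluorines, F8 and F4, and nothing else. C5 of the triple bond holds a phenyl ring, and C6 holds a furan ring, joined through its three position. Here is the step as drawn: `[F:8][C:7][F:4].c1ccc([C:5]#[C:6]c2ccoc2)cc1>>c1ccc([C:5]2=[C:6](c3ccoc3)[C@:7]2([F:8])[F:4])cc1`. Two bonds form, C7-C5 and C7-C6, and the three carbons C5, C6 and C7 close a three-membered ring. C5-C6 is drawn triple on the left and double on the right.

The step drawn here, read from left to right, is an addition of a singlet carbene to an alkyne (a cyclopropene forms).

What would we expect from these structures alone? The forecaster reasoned that the lone pairs on the two fluorines would donate into the empty orbital of C7 and make the carbene less reactive. It expected the alkyne to be a poorer partner than an alkene, which would push the barrier up further. The forecaster argued that the inductive pull of the fluorines would keep C7 electrophilic. Bonding to C5 should leave the positive character on C6, where the furan oxygen would stabilise it best; so C7-C5 should form ahead of C7-C6. The forecaster judged that the transition state would be early, with both new bonds still long. It expected the path to run in one stage.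

Now we walk the path, and we fix our terms. What follows is electronic energy at B3LYP-D3(BJ)/def2-SVP in the gas phase wherever nothing else is named, with each barrier counted from the complex of the two partners. The charges are IAO charges and the bond orders are of Wiberg's kind, in the IAO basis.

We put a finger on C7-C5 and C7-C6: 24% into the stretch of the path in which the bonds change, the electronic energy at B3LYP-D3(BJ)/def2-SVP in the gas phase stands at 4.8 kcal/mol above the complex of the two partners; C7-C5 is 2.32 Å long (bond order 0.18), C7-C6 is 2.65 Å long (0.13).

Where does the transition state lie? The transition state lies at 36% of the stretch of the path in which the bonds change. The blind forecast that the transition state would be early holds: judged by how far the bond changes have come at the transition state, 27% on average (under 40% early, over 60% late), the transition state is early; the per cent of the stretch says where it lies on the way, which is another measure.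

How high is that saddle point? The calculation offers a barrier in electronic energy above the complex of the two partners at ωB97M-V/def2-TZVP//B3LYP-D3(BJ)/def2-SVP in the gas phase that comes to 9.0 kcal/mol. Beside it we write a barrier in electronic energy above the complex of the two partners at B3LYP-D3(BJ)/def2-SVP in the gas phase that comes to 5.7 kcal/mol. The blind forecast of 12.0 kcal/mol for the barrier in electronic energy above the complex of the two partners at B3LYP-D3(BJ)/def2-SVP in the gas phase lies 6.3 kcal/mol over the calculated value.

Do C7-C5 and C7-C6 change together, or one after the other? The blind forecast that C7-C5 would change before C7-C6 along the path holds: along the path C7-C5 changes before C7-C6. C7-C5 reaches half of its change at 45% of the stretch of the path in which the bonds change, and C7-C6 reaches half of its change at 62% of that stretch.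

Next, the shape of the whole profile. The blind forecast that the path would run in one stage does not hold: the path runs in two stages through a single transition state, with no minimum between them.

Then we read C7-C5 and C7-C6 once more: 97% into the stretch of the path in which the bonds change, the electronic energy at B3LYP-D3(BJ)/def2-SVP in the gas phase stands at 26.8 kcal/mol below the complex of the two partners; C7-C5 is 1.42 Å long (bond order 1.03), C7-C6 is 1.60 Å long (0.85).

The point at 97% of that stretch is not the path's end: its energy stands 25.8 kcal/mol above the minimum at the product end of the path. The calculation gives a reaction energy of -52.6 kcal/mol in electronic energy between the minima at the two ends of the path at B3LYP-D3(BJ)/def2-SVP in the gas phase.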